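`C[N-:9][N+:5]#[C:4]c1ccc(F)cc1.C[C:7]#[C:8]C(F)(F)F`

Start with the ring of five atoms in which the bonds change: C4, N5 and N9 from one partner, C7 and C8 from the other. Here is the reaction as drawn: `C[N-:9][N+:5]#[C:4]c1ccc(F)cc1.C[C:7]#[C:8]C(F)(F)F>>C[n:9]1[n:5][c:4](-c2ccc(F)cc2)[c:7](C)[c:8]1C(F)(F)F`. As drawn, from left to right, this step is a 1,3-dipolar cycloaddition of a nitrile imine to an alkyne.

The structures are simple to read. One partner, `C[N-:9][N+:5]#[C:4]c1ccc(F)cc1`, is a chain of three atoms in a row, C4, N5 and N9. C4 carries the fluorophenyl ring and N9 carries a methyl group; N5 bears the formal plus charge and N9 the formal minus charge. C4-N5 is drawn as a triple bond. The other partner, `C[C:7]#[C:8]C(F)(F)F`, has its own triple bond, C7-C8, with a methyl group on C7 and a trifluoromethyl group on C8. Two bonds form, C4-C7 and N9-C8, and they tie the two partners together. Read off the drawing, C7 with its methyl group ends up joined to C4, and C8 with its trifluoromethyl group ends up joined to N9. The drawn product, `C[c:7]1[c:4](-c2ccc(F)cc2)[n:5][n:9](C)[c:8]1C(F)(F)F`, is a five-membered ring with N5 and N9 side by side. Four of its five ring atoms carry a group; N5 is the one bare atom.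

For anyone planning this coupling, the useful things are what it costs and where on the path the cost falls. For the numbers, unless something else is named, an energy here is an electronic energy at B3LYP-D3(BJ)/def2-SVP in the gas phase and a barrier is counted from the complex of the two partners. Bond orders are Wiberg bond orders in the IAO basis.

Keep an eye on the pairs that have to join, C4 with C7 and N9 with C8. 1% of the way along the stretch of the path in which the bonds change, the electronic energy at B3LYP-D3(BJ)/def2-SVP in the gas phase lies 5.1 kcal/mol above the complex of the two partners; C4-C7 measures 2.68 Å (bond order 0.07), N9-C8 measures 2.57 Å (0.07).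

Where does the transition state lie? The transition state lies at 23% of the stretch of the path in which the bonds change. How high is it? The calculation gives a barrier that comes to 7.1 kcal/mol in electronic energy above the complex of the two partners at B3LYP-D3(BJ)/def2-SVP in the gas phase. Beside that stands a barrier that comes to 8.8 kcal/mol in electronic energy above the complex of the two partners at ωB97M-V/def2-TZVP//B3LYP-D3(BJ)/def2-SVP in the gas phase. How far have the two forming bonds come at that point? At the transition state the two forming bonds stand, on average, at 15% of their change in bond order; under 40% counts as early and over 60% as late, so it is early; the per cent of the stretch measures something else, the place on the way. The path has a single stage.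

What do C4-C7 and N9-C8 look like at the close of that stretch? 100% of the way along the stretch of the path in which the bonds change, the electronic energy at B3LYP-D3(BJ)/def2-SVP in the gas phase lies 78.3 kcal/mol below the complex of the two partners; C4-C7 measures 1.48 Å (bond order 1.23), N9-C8 measures 1.44 Å (1.16). At 100% of that stretch the path is not yet at its end: the energy there lies 27.4 kcal/mol above the minimum at the product end of the path. The step as a whole has a reaction energy that comes to -105.7 kcal/mol in electronic energy between the minima at the two ends of the path at B3LYP-D3(BJ)/def2-SVP in the gas phase.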